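`O[C:6]1=[CH:5][NH:1][CH2:3][CH2:7]1`

Start with the bonds, and take the drawing as your guide: C3-C7 breaks, C7-C6 rises to a double bond, C6-C5 drops to a single bond, and C5-N1 rises to a double bond. You can follow every label in `O[C:6]1=[CH:5][NH:1][CH2:3][CH2:7]1>>O[C:6](/[CH:5]=[NH+:1]\[CH2-:3])=[CH2:7]`. What does breaking C3-C7 do to the skeleton? It opens the ring. Each reactant is a five-membered ring. Each product is an open chain, drawn with a positive nitrogen beside a negative methylene end.

Now, what differs between the two cases you have in front of you? One group on C6: a hydroxy group in `O[C:6]1=[CH:5][NH:1][CH2:3][CH2:7]1` and a methyl group in `C[C:6]1=[CH:5][NH:1][CH2:3][CH2:7]1`. Where does that put the group relative to the reacting atoms? C6 carries both C7-C6 and C6-C5, and it stands next to C7, one end of the breaking bond. That leaves you with three open questions. What happens to the barrier? What happens to C3-C7 at the saddle point? Where does each step end?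

Take the barrier. For the energies from here on, the level is ωB97M-V/def2-TZVP//B3LYP-D3(BJ)/def2-SVP in the gas phase and the energies are given in electronic energy, unless something else is named; a barrier is counted from the minimum at the reactant end of the path. Now swap the group on C6 and compare the two paths. Going from the methyl member to the hydroxy member lowers the barrier in electronic energy above the minimum at the reactant end of the path at ωB97M-V/def2-TZVP//B3LYP-D3(BJ)/def2-SVP in the gas phase by 6.6 kcal/mol, from 55.5 kcal/mol to 48.9 kcal/mol.

Next, look inside the saddle point of each member. How far along the path does it sit? For any talk of how far bonds have changed, bond orders are Wiberg bond orders in the IAO basis, at B3LYP-D3(BJ)/def2-SVP. In the calculation, the transition state is late in both members. The group stands next to C7. The bond to ask about now is C3-C7. How stretched is it in each member? C3-C7 at the transition state of the hydroxy member, 2.43 Å, is shorter than that bond at the transition state of the methyl member, 2.47 Å.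

And where does the path end, once the chain is open? The reaction energy in electronic energy between the minima at the two ends of the path at ωB97M-V/def2-TZVP//B3LYP-D3(BJ)/def2-SVP in the gas phase for the hydroxy member, 36.8 kcal/mol, is lower than that for the methyl member, 44.1 kcal/mol.

Last, go back to the calculation that produced the geometries, and set its barriers beside the ones you have already seen. It has a barrier for the hydroxy member of 42.2 kcal/mol in electronic energy above the minimum at the reactant end of the path at B3LYP-D3(BJ)/def2-SVP in the gas phase. Next to that stands a barrier for the methyl member of 49.1 kcal/mol in electronic energy above the minimum at the reactant end of the path at B3LYP-D3(BJ)/def2-SVP in the gas phase.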